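Notes, reading the structures as drawn: `O=[C:4]1[CH2:8][C@@:2](c2ccccc2)(c2ccc(Br)cc2)[O:1]1>>O=[C:4]=[O:1].Brc1ccc([C:2](c2ccccc2)=[CH2:8])cc1`.

As drawn, from left to right, this step is a loss of carbon dioxide from a beta-lactone ([2+2] cycloreversion to an alkene).

Start at C2, the ring carbon that holds both aryl groups: a plain phenyl ring and a phenyl ring with bromine para to the point of attachment. C2 has four different neighbours, namely O1, C8 and these two aryl rings, which makes it a stereocentre as drawn, and it bears no hydrogen. Next to it stands C8, a methylene carbon with two hydrogens, joined to C2 and to C4. C4 is the carbonyl carbon: it has a double bond to the oxygen outside the ring and single bonds to C8 and O1. O1 is the ring oxygen, joined to C4 and C2 and bearing nothing else. These four atoms make a four-membered ring. Every atom has zero formal charge, on both sides of the arrow.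

Now across the arrow. One molecule stands on the left, two on the right. C8-C4 breaks and C2-O1 breaks; these two bonds are opposite edges of the ring. C8-C2 rises to a double bond, and O1-C4 rises to a double bond. C4 now bears two double-bonded oxygens, O1 and the original carbonyl oxygen, and that is the carbon dioxide. C2 now bears the two aryl rings and a double bond to C8, which keeps its two hydrogens, and the stereocentre is gone. No hydrogen changes its atom, and the bromine stays on its ring.

Both barriers count from the reactant at its lowest located minimum, at B3LYP-D3(BJ)/def2-SVP in the gas phase, with geometries and harmonic frequencies of that level; in this class one molecule passes through the saddle point. Vibrations keep half a quantum each even at absolute zero: the zero-point energy; its change on the way to the saddle point goes into the barrier. 27.2 kcal/mol in electronic energy, 25.3 kcal/mol with zero-point energy: a correction of -1.9 kcal/mol. In the 170 reactions counted for this class the median correction is -2.4 kcal/mol, four in five from -2.8 kcal/mol to -2.0 kcal/mol. What to try on a further reaction of the class: take off 2.4 kcal/mol, allow a margin of 0.4 kcal/mol; at least four cases in five stayed inside that. 27.2 kcal/mol less 2.4 kcal/mol leaves 24.8 kcal/mol; computed: 25.3 kcal/mol; the gap, 0.5 kcal/mol, lies outside the margin.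

How often such an estimate holds was counted on some computed cases of the class; for further cases it may hold less often.

This step's electronic barrier is better taken from ωB97M-V/def2-TZVP, which on the same geometries gives 34.8 kcal/mol.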